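Notes on one saddle point and its several barriers. Bonds to account for in `C[N+:2](=[CH2:1])[CH2-:3].C[C:5]#[C:4]C(F)F>>C[N:2]1[CH2:1][C:5](C)=[C:4](C(F)F)[CH2:3]1`: C1-C5 and C3-C4 are the two that form. No bond breaks outright as drawn. C1-N2 drops to a single bond, and C5-C4 drops to a double bond.

Now the partners. In `[CH2:1]=[N+:2]([CH2-:3])C`, N2 carries a methyl group and a formal plus charge, C1 is the methylene end double-bonded to N2, and C3 is the methylene end with the formal minus charge. In `C[C:5]#[C:4]C(F)F`, the triple bond joins C5, which bears a methyl group, to C4, which bears the difluoromethyl group. C1 attaches to the methyl-bearing carbon and C3 to the carbon with the difluoromethyl group, so a ring closes through N2, C1, C5, C4 and C3, five atoms in all. In `C[C:5]1=[C:4](C(F)F)[CH2:3][N:2](C)[CH2:1]1`, C5-C4 is the one double bond of that ring, and the formal charges are gone.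

As drawn, from left to right, this step is a 1,3-dipolar cycloaddition of an azomethine ylide to an alkyne.

What is open here? How high is the barrier of this step? What happens to that number when the geometries stay put and only the level changes? What does a continuum solvent do to it? And where does the path end? One saddle point can carry several barrier numbers, each correct for its own setting, so the setting comes before any value.

The setting, unless another is named: electronic energy, ωB97M-V/def2-TZVP//B3LYP-D3(BJ)/def2-SVP, the gas phase, with a barrier measured from the complex of the two partners.

The calculation places this saddle point at a 3.1 kcal/mol barrier in electronic energy above the complex of the two partners at ωB97M-V/def2-TZVP//B3LYP-D3(BJ)/def2-SVP in the gas phase.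

Next, keep the geometries and vary the level alone. One set of structures, the saddle point and the minima on both sides as optimised at B3LYP-D3(BJ)/def2-SVP, gives a barrier in electronic energy above the complex of the two partners in the gas phase of 2.6 kcal/mol at B3LYP-D3(BJ)/def2-SVP, 3.0 kcal/mol at B3LYP-D3(BJ)/def2-TZVP, 2.7 kcal/mol at M06-2X/6-31G(d), 3.8 kcal/mol at M06-2X/def2-TZVP and 3.1 kcal/mol at ωB97M-V/def2-TZVP.

Each of these can be held against the level that made the geometries, one at a time. Same functional, other basis: set against B3LYP-D3(BJ)/def2-SVP, B3LYP-D3(BJ)/def2-TZVP//B3LYP-D3(BJ)/def2-SVP moves the barrier, counted from the complex of the two partners, by 0.4 kcal/mol: the two values count as about the same; both barriers are in electronic energy in the gas phase. Then a second functional comes in, with two pairings to check. On the first pairing, set against B3LYP-D3(BJ)/def2-SVP, M06-2X/6-31G(d)//B3LYP-D3(BJ)/def2-SVP moves the barrier, counted from the complex of the two partners, by 0.1 kcal/mol: the two values count as about the same; both barriers are in electronic energy in the gas phase. On the second pairing, set against B3LYP-D3(BJ)/def2-SVP, M06-2X/def2-TZVP//B3LYP-D3(BJ)/def2-SVP raises the barrier, counted from the complex of the two partners, by 1.2 kcal/mol; both barriers are in electronic energy in the gas phase.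

Last, the continuum solvents. One solvent, two continuum models: at B3LYP-D3(BJ)/def2-SVP, in electronic energy, a conductor-like polarizable continuum model of acetonitrile in place of the gas phase moves the barrier, counted from the complex of the two partners, by 0.3 kcal/mol: the two values count as about the same; at B3LYP-D3(BJ)/def2-SVP, in electronic energy, the SMD (solvation model based on density) continuum model of acetonitrile in place of the gas phase moves the barrier, counted from the complex of the two partners, by 0.2 kcal/mol: the two values count as about the same. The second solvent, same two models: at B3LYP-D3(BJ)/def2-SVP, in electronic energy, a conductor-like polarizable continuum model of toluene in place of the gas phase moves the barrier, counted from the complex of the two partners, by 0.1 kcal/mol: the two values count as about the same; at B3LYP-D3(BJ)/def2-SVP, in electronic energy, the SMD (solvation model based on density) continuum model of toluene in place of the gas phase moves the barrier, counted from the complex of the two partners, by 0.1 kcal/mol: the two values count as about the same.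

Where does the path end, then, once the ring is closed?

The step ends with a reaction energy of -83.2 kcal/mol in electronic energy between the minima at the two ends of the path at ωB97M-V/def2-TZVP//B3LYP-D3(BJ)/def2-SVP in the gas phase.

The calculation also finds a reaction energy of -79.6 kcal/mol in electronic energy between the minima at the two ends of the path at B3LYP-D3(BJ)/def2-SVP in the gas phase.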